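`C[n:9]1[n:1][n:6][c:5](-c2ccc(Cl)o2)[n:3]1`

Read off the drawing first. The ring has five atoms: N9, N1, N6, C5 and N3. N9 carries the methyl group. C5 carries a furan ring with a chlorine on it, and C5 sits between N6 and N3. N1 and N6 are bare ring nitrogens bonded to each other, and N3 is bare too, joined to N9 and C5. The reaction as drawn: `C[n:9]1[n:1][n:6][c:5](-c2ccc(Cl)o2)[n:3]1>>C[N-:9][N+:3]#[C:5]c1ccc(Cl)o1.[N:1]#[N:6]`. As drawn, from left to right, this step is a loss of dinitrogen from a 2,5-disubstituted tetrazole to a nitrile imine. Two bonds break, C5-N6 and N9-N1, and that frees N1 and N6 as dinitrogen. What remains is the chain N9, N3, C5, drawn with a negative charge on N9, a positive charge on N3 and a triple bond between N3 and C5, with the methyl group and the furan ring at its two ends.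

The forecaster reasoned that the ring would have to give up its stabilisation and that two sigma bonds would have to go. It reasoned that neither the furan ring nor the methyl group would make the step cheap. It guessed a figure for the barrier from these costs. The forecaster reasoned that a nitrogen-nitrogen single bond in such a ring would be weaker than a carbon-nitrogen bond. It expected N9-N1 to change before C5-N6, with both inside one motion. The forecaster pictured a single smooth stage over one saddle, with no intermediate. The forecaster argued that a strongly endothermic step should have a transition state resembling the products, so the saddle should come late.

For the numbers from here on, energies are given in electronic energy at B3LYP-D3(BJ)/def2-SVP in the gas phase, unless something else is named, and a barrier is counted from the minimum at the reactant end of the path. For the bonds, the bond orders are of Wiberg's kind, in the IAO basis and the charges are IAO charges.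

Along the path, C5-N6 and N9-N1 are the bonds to watch: 1% into the stretch of the path in which the bonds change, the electronic energy at B3LYP-D3(BJ)/def2-SVP in the gas phase stands at 9.1 kcal/mol above the minimum at the reactant end of the path; C5-N6 is 1.38 Å long (bond order 1.27), N9-N1 is 1.42 Å long (1.19). Same two bonds at the next stop, C5-N6 and N9-N1: 50% into that stretch the energy stands at 43.4 kcal/mol; C5-N6 is 1.75 Å long (bond order 0.61), N9-N1 is 2.06 Å long (0.41). At 50% of that stretch the path is not yet at its end: the energy there lies 22.2 kcal/mol above the minimum at the product end of the path. The calculation gives a reaction energy in electronic energy between the minima at the two ends of the path at B3LYP-D3(BJ)/def2-SVP in the gas phase that comes to 21.2 kcal/mol.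

Where does the transition state lie? The transition state comes at 53% of the stretch of the path in which the bonds change. As for the place of the saddle, the blind forecast that the transition state would be late holds: the two breaking bonds have made 66% of their change in bond order at the transition state, on average: by that measure (under 40% early, over 60% late) it is late; where it lies on the way, in per cent of the stretch, is another measure.

Do the two bonds change together or one after the other? The blind forecast that N9-N1 would change before C5-N6 along the path has the numbers leaning in its favour: they put N9-N1 ahead, though not by enough on every measure for a firm call. The overall shape: the forecast that the path would run in one stage holds: along the path the bonds change in one stage.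

How high is the saddle? The calculation shows a barrier of 51.4 kcal/mol in electronic energy above the minimum at the reactant end of the path at ωB97M-V/def2-TZVP//B3LYP-D3(BJ)/def2-SVP in the gas phase. The path's own energies give a barrier of 43.7 kcal/mol in electronic energy above the minimum at the reactant end of the path at B3LYP-D3(BJ)/def2-SVP in the gas phase. The blind forecast of 41.0 kcal/mol for the barrier in electronic energy above the minimum at the reactant end of the path at B3LYP-D3(BJ)/def2-SVP in the gas phase came out 2.7 kcal/mol too low.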